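A: On the ring of `[CH2:1]=[CH:4][CH2:3][O:8][c:9]1ccc[c:7](-c2ccccc2F)[cH:10]1`, C9 carries the oxygen O8, and O8 carries the allyl chain through C3. Next to C9 sits C10, bearing only hydrogen, and beyond C10 stands C7 with the fluorophenyl group.

B: What changes in this step?

A: C10-C1 forms and O8-C3 breaks. C9-O8 rises to a double bond, C3-C4 rises to a double bond, and C4-C1 drops to a single bond. The ring ends up as a dienone with the chain on C10. The transition state is a boat, with six of the labelled atoms in its ring.

B: What would a forecaster make of that boat from the structures alone?

A: The forecaster reasoned that a boat forces eclipsing. It expected a boat to cost more than a chair. The forecaster judged that the fluorophenyl group would matter little to the barrier.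

B: And the dienone?

A: The forecaster argued that dearomatization costs a lot. The new carbonyl should pay back part of that cost. The dienone should therefore lie above the reactant.

B: Then to the calculation. What is the convention?

A: Barriers are counted from the reactant at its lowest located minimum; unless something else is named they are given in electronic energy, in the gas phase, at ωB97M-V/def2-TZVP//B3LYP-D3(BJ)/def2-SVP.

B: How high is the boat?

A: The calculation arrives at a 43.9 kcal/mol barrier in electronic energy above the reactant at its lowest located minimum at ωB97M-V/def2-TZVP//B3LYP-D3(BJ)/def2-SVP in the gas phase. The blind forecast of 38.0 kcal/mol for the barrier in electronic energy above the reactant at its lowest located minimum at ωB97M-V/def2-TZVP//B3LYP-D3(BJ)/def2-SVP in the gas phase lies 5.9 kcal/mol under the calculated value.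

B: And the energy of the dienone?

A: For `C=CC[C@@H]1C(=O)C=CC=C1c1ccccc1F` the calculation has a reaction energy in electronic energy between the separate, relaxed molecules of the two sides at ωB97M-V/def2-TZVP//B3LYP-D3(BJ)/def2-SVP in the gas phase that comes to 8.2 kcal/mol. The blind forecast of 4.0 kcal/mol for the reaction energy in electronic energy between the separate, relaxed molecules of the two sides at ωB97M-V/def2-TZVP//B3LYP-D3(BJ)/def2-SVP in the gas phase lies 4.2 kcal/mol under the calculated value.

B: What happens to the barrier on the same geometries with other functionals?

A: Keeping the structures of the saddle point and of the minima on both sides as B3LYP-D3(BJ)/def2-SVP gave them, the barrier in electronic energy above the reactant at its lowest located minimum in the gas phase is 36.7 kcal/mol at B3LYP-D3(BJ)/def2-SVP, 35.2 kcal/mol at B3LYP-D3(BJ)/6-31G(d), 45.7 kcal/mol at M06-2X/def2-TZVP, 40.6 kcal/mol at PBE0-D3(BJ)/def2-SVP and 43.9 kcal/mol at ωB97M-V/def2-TZVP.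

B: Counted from the level that made the geometries?

A: In electronic energy in the gas phase, the change from B3LYP-D3(BJ)/def2-SVP to M06-2X/def2-TZVP//B3LYP-D3(BJ)/def2-SVP raises the barrier, counted from the reactant at its lowest located minimum, by 9.0 kcal/mol. Next, in electronic energy in the gas phase, the change from B3LYP-D3(BJ)/def2-SVP to PBE0-D3(BJ)/def2-SVP//B3LYP-D3(BJ)/def2-SVP raises the barrier, counted from the reactant at its lowest located minimum, by 3.9 kcal/mol. The smaller basis gives the third case: in electronic energy in the gas phase, the change from B3LYP-D3(BJ)/def2-SVP to B3LYP-D3(BJ)/6-31G(d)//B3LYP-D3(BJ)/def2-SVP lowers the barrier, counted from the reactant at its lowest located minimum, by 1.5 kcal/mol.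

B: And with a continuum around the molecule?

A: Going from the gas phase to a conductor-like polarizable continuum model of acetonitrile at B3LYP-D3(BJ)/def2-SVP, in electronic energy, lowers the barrier, counted from the reactant at its lowest located minimum, by 1.9 kcal/mol.

B: With a different continuum model?

A: Going from the gas phase to the SMD (solvation model based on density) continuum model of acetonitrile at B3LYP-D3(BJ)/def2-SVP, in electronic energy, lowers the barrier, counted from the reactant at its lowest located minimum, by 1.2 kcal/mol.

B: And a different solvent?

A: Going from the gas phase to the SMD (solvation model based on density) continuum model of toluene at B3LYP-D3(BJ)/def2-SVP, in electronic energy, moves the barrier, counted from the reactant at its lowest located minimum, by 0.6 kcal/mol, which counts as about the same.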